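`c1coc([C:2](/[CH:9]=[CH:8]\[CH:7]=[CH2:4])=[CH2:3])n1>>c1coc([C:2]2=[CH:9][CH:8]=[CH:7][CH2:4][CH2:3]2)n1`

`OC[C:2](/[CH:9]=[CH:8]\[CH:7]=[CH2:4])=[CH2:3]>>OC[C:2]1=[CH:9][CH:8]=[CH:7][CH2:4][CH2:3]1`

The two reactions drawn here belong to one class: read from left to right, each is a 6 pi electrocyclic ring closure.

Same in the oxazol-2-yl member and the hydroxymethyl member: the six-carbon chain that reacts. Along it the atoms run C3, C2, C9, C8, C7, C4, with double bonds drawn at C2-C3, C8-C9 and C4-C7, so each reactant is a substituted triene with a methylene carbon at either end, C3 and C4. Ring closure joins those two ends: C4-C3 forms, the one new bond. No bond breaks outright. The rest is a reshuffle of double bonds, identical in both: C2-C3, C4-C7 and C8-C9 each drop to a single bond, while C7-C8 and C9-C2 each rise to a double bond.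

The one change is the group on C2. The oxazol-2-yl group is a five-membered ring holding one oxygen and one nitrogen, attached through the carbon between them. The hydroxymethyl group is a single carbon bearing a hydroxyl. Either way the group sits on C2, which is next to C3, an end of the new bond. Each product is a cyclohexadiene: a six-membered carbon ring with two double bonds. Those double bonds are C9-C2 and C7-C8, C3 and C4 are the ring's methylene carbons, and the group stays on C2.

Both levels are asked on one set of geometries, optimised at B3LYP-D3(BJ)/def2-SVP; either member's barrier starts from the reactant at its lowest located minimum; the numbers compared are electronic energies in the gas phase; a gap is called only where it is larger than 1.0 kcal/mol.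

At M06-2X/def2-TZVP the barrier is 26.6 kcal/mol for the oxazol-2-yl member and 28.0 kcal/mol for the hydroxymethyl member; the oxazol-2-yl member's is the lower by 1.4 kcal/mol.

At ωB97M-V/def2-TZVP the calculation gives 26.7 kcal/mol for the oxazol-2-yl member and 27.8 kcal/mol for the hydroxymethyl member; between the two lies a gap of 1.1 kcal/mol, the oxazol-2-yl member being the lower.

Set against M06-2X/def2-TZVP, ωB97M-V/def2-TZVP moves the oxazol-2-yl member's barrier by +0.1 kcal/mol and the hydroxymethyl member's by -0.2 kcal/mol: the gap (the hydroxymethyl member's barrier less the oxazol-2-yl member's) goes from +1.4 kcal/mol to +1.1 kcal/mol and so moves by 0.3 kcal/mol.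

Among 108 counted pairs that 88 reactions of the class form, by size, the median move is 0.2 kcal/mol for a barrier and 0.3 kcal/mol for a gap, and eight gaps of ten move by 0.4 kcal/mol or less; counted over the 64 pairs whose gap is called at M06-2X/def2-TZVP: the same order at ωB97M-V/def2-TZVP in 50, the other order in none, too close to call in 14; this pair is one of those counted.

Turning to a further pair of the class, the gap at M06-2X/def2-TZVP carries over to ωB97M-V/def2-TZVP as it is, within 0.4 kcal/mol in eight cases of ten; a single barrier moves no further here than a gap: 0.2 kcal/mol in the median against 0.3 kcal/mol; the 0.4 kcal/mol comes from the spread of the gaps' moves and holds nothing of the error of either level.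

Here the gap moves by 0.3 kcal/mol and so lies within the 0.4 kcal/mol that eight of ten keep; and the order stands: the lower barrier is the oxazol-2-yl member's at M06-2X/def2-TZVP and at ωB97M-V/def2-TZVP.

How often such an estimate holds was counted on some computed cases of the class; for further cases it may hold less often.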